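`CO/[CH:1]=[C:6]([Si](C)(C)C)/[CH:9]=[CH:8]\[CH3:7]`

A: C1 carries a methoxy group and is double-bonded to C6, which carries a trimethylsilyl group. C6 is joined to C9, C9 is double-bonded to C8, and C8 bears the methyl carbon C7, which holds H7. The five carbons form the chain C7-C8-C9-C6-C1, with C7 and C1 at its two ends. The step as drawn is `CO/[CH:1]=[C:6]([Si](C)(C)C)/[CH:9]=[CH:8]\[CH3:7]>>CO[CH2:1]/[C:6]([Si](C)(C)C)=[CH:9]\[CH:8]=[CH2:7]`.

B: What is the step called?

A: As drawn, from left to right, this step is a [1,5]-sigmatropic hydrogen shift.

B: Which bonds must change?

A: H7-C1 forms and H7-C7 breaks. C7-C8 rises to a double bond and C9-C6 rises to a double bond. C8-C9 drops to a single bond and C6-C1 drops to a single bond.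

B: What would one expect from the structures alone?

A: The forecaster reasoned that the step would pass through one transition state. It expected H7 to sit roughly midway between C7 and C1 there. The breaking of H7-C7 and the making of H7-C1 should advance together. The transition state should be central, and the path should run in one stage.

B: And the height of the barrier?

A: The forecaster judged that the substituents would modulate this picture and leave it intact. It expected their donor character and a slightly uphill balance to offset each other, so the barrier should stay close to that of the same step without them.

B: Then let us go to the calculation and follow the path.

A: The setting, unless another is named: electronic energy, B3LYP-D3(BJ)/def2-SVP, the gas phase, with a barrier measured from the minimum at the reactant end of the path. The charges are IAO charges and the bond orders are of Wiberg's kind, in the IAO basis.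

B: How do H7-C1 and H7-C7 stand on the climb?

A: 23% into the stretch of the path in which the bonds change, the electronic energy at B3LYP-D3(BJ)/def2-SVP in the gas phase stands at 21.6 kcal/mol above the minimum at the reactant end of the path; H7-C1 is 1.82 Å long (bond order 0.11), H7-C7 is 1.13 Å long (0.83).

B: Where does the transition state lie?

A: The transition state is reached at 50% of the stretch of the path in which the bonds change. The blind forecast that the transition state would be central holds: the two forming and breaking bonds have made 52% of their change in bond order at the transition state, on average: by that measure (under 40% early, over 60% late) it is central; where it lies on the way, in per cent of the stretch, is another measure.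

B: Do H7-C7 and H7-C1 change together or one after the other?

A: H7-C1 is half changed at 50% of the stretch of the path in which the bonds change. H7-C7 is half changed at 49% of that stretch. The blind forecast that the two bonds would change together along the path is left without a verdict here.

B: How high is the top of the path?

A: The calculation gives a barrier that comes to 37.7 kcal/mol in electronic energy above the minimum at the reactant end of the path at ωB97M-V/def2-TZVP//B3LYP-D3(BJ)/def2-SVP in the gas phase. The path itself has a barrier that comes to 33.7 kcal/mol in electronic energy above the minimum at the reactant end of the path at B3LYP-D3(BJ)/def2-SVP in the gas phase. The blind forecast of 33.0 kcal/mol for the barrier in electronic energy above the minimum at the reactant end of the path at B3LYP-D3(BJ)/def2-SVP in the gas phase turned out 0.7 kcal/mol too low, which counts as a hit.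

B: And the shape of the path?

A: The blind forecast that the path would run in one stage holds: the path has a single stage.

B: What do H7-C1 and H7-C7 look like on the far side of the top?

A: 97% into the stretch of the path in which the bonds change, the electronic energy at B3LYP-D3(BJ)/def2-SVP in the gas phase stands at 18.3 kcal/mol above the minimum at the reactant end of the path; H7-C1 is 1.11 Å long (bond order 0.87), H7-C7 is 1.97 Å long (0.06). The path goes on beyond the point at 97% of that stretch: the energy there is still 11.8 kcal/mol above the minimum at the product end of the path. The step has a reaction energy of 6.5 kcal/mol in electronic energy between the minima at the two ends of the path at B3LYP-D3(BJ)/def2-SVP in the gas phase.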